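Look at this reaction with me, starting from the left side: `O=C[C:3]#[N+:9][S-:4].CC[C:6](C=O)=[CH2:1]>>CC[C@:6]1(C=O)[S:4][N:9]=[C:3](C=O)[CH2:1]1`. What sits on the reacting atoms? In the first partner, C3 carries a formyl group and is joined by a triple bond to N9, and N9 is joined to S4, the terminal sulfur. The formal charges are drawn on that same chain: a positive one on N9 and a negative one on S4. In the second partner you have the double bond C1-C6. C1 is a methylene end with two hydrogens and no substituent, while C6 carries both an ethyl group and a formyl group.

Which atoms join up? Read the right side. C3-C1 forms and S4-C6 forms, in the same step. The sulfur end of the chain is now bonded to the carbon with the ethyl and formyl groups, and C3 is bonded to the methylene end. And the bonds that were there already? C1-C6 drops to a single bond. C3-N9 is drawn triple on the left and double on the right, and the bond from nitrogen to sulfur is drawn single on both sides. You will also see that the formal charges are gone from the right side.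

Now count the ring in the product: C1, C3, N9, S4 and C6, five atoms, with sulfur and nitrogen as neighbours. The formyl group of the first partner stays on C3. C6 has four different neighbours, namely the ethyl group, the formyl group, S4 and C1, so it is a stereocentre, and the product is drawn as one configuration.

How high is the barrier for this step? No structure was relaxed in a solvent: each number there rests on single points at the gas-phase geometries and is set against the gas phase; energies are electronic, at B3LYP-D3(BJ)/def2-SVP, the barrier counted from the complex of the two partners; 0.5 kcal/mol or less counts as about the same. In the calculation this step has a barrier of 5.5 kcal/mol in the gas phase. With the conductor-like model, acetonitrile lowers the barrier by 1.8 kcal/mol; toluene lowers it by 0.9 kcal/mol. With SMD, acetonitrile lowers the barrier by 1.4 kcal/mol; toluene lowers it by 0.5 kcal/mol: the second counts as about the same as in the gas phase. Which of the two continuum models is used, the conductor-like one or SMD, moves the barrier by no more than 0.5 kcal/mol for either solvent. The charges are IAO charges. The labelled atoms are C1 and C6 of the double bond, C3 and N9 of the triple bond, and the terminal sulfur S4: at them C3-C1 and S4-C6 form, C1-C6 drops to a single bond, and C3-N9 is drawn triple on the left and double on the right. The labelled atoms bear 0.11 e more charge, whatever its sign, at the transition state than at the reactant end of the path. In every 100 steps computed alike whose labelled atoms bear over 0.10 e more charge, signs aside, at the transition state, acetonitrile in the conductor-like model lowers the barrier in 62, raises it in 17 and leaves it about the same in 21: this step belongs to the 62 with the lower barrier; in SMD acetonitrile lowers this step's barrier.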